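Look at this drawing with me: `COC[N:8]=[N+:4]=[N-:1].CN(C)[C:5]#[C:3]C>>COC[n:8]1[n:4][n:1][c:3](C)[c:5]1N(C)C`.

The forecaster's first thought was that the lone pair on the dimethylamino nitrogen should flow into the triple bond and make C3 strongly nucleophilic. It reasoned that N1 would be the electrophilic end of the azide. It also reasoned that C5 should carry partial positive character and would suit N8. To the forecaster, this looked like a good electronic match.

What should that match do to the saddle point? The forecaster expected N1-C3 to be clearly shorter than N8-C5 at the transition state. It reasoned that the groups on C5 and N8 would stretch N8-C5 further.

And the barrier? The forecaster reasoned that distorting the linear azide and the alkyne would cost energy, but that the match should bring the barrier down.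

Where on the path should the saddle point lie? The forecaster expected a strongly exothermic step, and it inferred an early transition state with both forming bonds still long.

Now let us work through the case ourselves, starting with the drawing.

The step drawn here, read from left to right, is a 1,3-dipolar cycloaddition of an azide to an alkyne.

Partner A is `COC[N:8]=[N+:4]=[N-:1]`, which bears N1, N4 and N8, and partner B is `C[C:3]#[C:5]N(C)C`, which bears C3 and C5.

What can you read off before any number? In the drawing N4 carries a formal positive charge and N1 a formal negative one. C3 and C5 share a triple bond, C3 bears the methyl group, C5 bears the dimethylamino group, and N8 bears the methoxymethyl group. In the product N8, N4, N1, C3 and C5 make up a ring of five atoms, so two bonds form, N8-C5 and N1-C3.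

How long are those two bonds at the saddle point? Start with the one at C5. The optimised structure has N8-C5 at 2.68 Å at the transition state. The forecast of 2.40 Å for N8-C5 came out 0.28 Å too short. For scale, take N8-C5 at 1.38 Å at the product end of the path.

And the bond at C3? Here the saddle point holds N1-C3 at 1.98 Å at the transition state. The forecast of 2.05 Å for N1-C3 came out 0.07 Å too long, which counts as a hit. The reference for this bond is N1-C3 at 1.36 Å at the product end of the path.

Lengths are one ruler, and bond orders are another. The bond orders are of Wiberg's kind, in the IAO basis and the charges are IAO charges, at B3LYP-D3(BJ)/def2-SVP. At the saddle point you find a bond order of 0.11 for N8-C5 at the transition state and a bond order of 0.40 for N1-C3. Inside the partners you can read a bond order of 1.41 for N8-N4, a bond order of 2.01 for N4-N1 and a bond order of 2.30 for C5-C3.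

How far along is each new bond? N8-C5 stands at 9% of its change in bond order, and N1-C3 stands at 30% of its change in bond order. The two forming bonds have made 20% of their change in bond order on average.

That brings us to the position of the saddle point on the path. The blind forecast that the transition state would be early holds: this is an early transition state.

And the sequence? Along the path N1-C3 changes before N8-C5, and the path has a single stage.

Before we touch any energy, you need the convention: unless the sentence names something else, read every energy as electronic energy at ωB97M-V/def2-TZVP on geometries from B3LYP-D3(BJ)/def2-SVP in the gas phase and every barrier as measured from the complex of the two partners.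

Which pair of frontier orbitals stands nearer? Partner B offers the HOMO of partner B at -5.2 eV at B3LYP-D3(BJ)/def2-SVP, and partner A offers the LUMO of partner A at -0.9 eV at B3LYP-D3(BJ)/def2-SVP. Turn the pairing round and you meet the HOMO of partner A at -7.4 eV at B3LYP-D3(BJ)/def2-SVP and the LUMO of partner B at 1.5 eV at B3LYP-D3(BJ)/def2-SVP. The gap from the HOMO of partner B to the LUMO of partner A at B3LYP-D3(BJ)/def2-SVP, 4.3 eV, is smaller than the gap from the HOMO of partner A to the LUMO of partner B at B3LYP-D3(BJ)/def2-SVP, 8.9 eV.

What does the whole step come to? From one minimum to the other, the calculation has a reaction energy that comes to -69.9 kcal/mol between the minima at the two ends of the path, in electronic energy at ωB97M-V/def2-TZVP//B3LYP-D3(BJ)/def2-SVP in the gas phase.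

Does a surrounding medium shift the climb? Take one medium for a start. Going from the gas phase to the SMD (solvation model based on density) continuum model of acetonitrile at B3LYP-D3(BJ)/def2-SVP, in electronic energy, moves the barrier, counted from the complex of the two partners, by 0.1 kcal/mol: the two values count as about the same. Now the other medium. Going from the gas phase to the SMD (solvation model based on density) continuum model of toluene at B3LYP-D3(BJ)/def2-SVP, in electronic energy, moves the barrier, counted from the complex of the two partners, by 0.4 kcal/mol: the two values count as about the same.

So how high is the climb itself? Go through the methods one by one, and keep your eye on the final entry. The barrier in electronic energy above the complex of the two partners in the gas phase, always with the saddle point and the minima on both sides as optimised at B3LYP-D3(BJ)/def2-SVP, comes to 14.5 kcal/mol at B3LYP-D3(BJ)/def2-SVP, 12.4 kcal/mol at B3LYP-D3(BJ)/6-31G(d), 18.8 kcal/mol at ωB97X-D/def2-SVP, 20.5 kcal/mol at ωB97X-D/def2-TZVP and 19.2 kcal/mol at ωB97M-V/def2-TZVP. The blind forecast of 16.0 kcal/mol for the barrier in electronic energy above the complex of the two partners at ωB97M-V/def2-TZVP//B3LYP-D3(BJ)/def2-SVP in the gas phase came out 3.2 kcal/mol too low.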